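`C[CH2:7][OH:8].COc1ccccc1[C:9](C(F)F)=[O:5]>>C[CH:7]=[O:8].COc1ccccc1[C@H:9](C(F)F)[OH:5]`

`C[CH2:7][OH:8].Fc1c(F)c(F)c([C:9](C(F)F)=[O:5])c(F)c1F>>C[CH:7]=[O:8].Fc1c(F)c(F)c([C@H:9](C(F)F)[OH:5])c(F)c1F`

One class holds both reactions shown: taken from left to right as drawn, either one is an uncatalysed transfer of two hydrogens from an alcohol to a carbonyl group.

The single change between the two reactions is the aryl group bonded to C9: a 2-methoxyphenyl ring in the 2-methoxyphenyl member, a pentafluorophenyl ring in the pentafluorophenyl member. On the left-hand side of each reaction stand ethanol, with C7 bearing O8 and H7 and with H8 on O8, and a ketone, whose carbonyl carbon C9 bears the aryl group and a difluoromethyl group. On the right-hand side stand acetaldehyde, with C7 as its carbonyl carbon, and a secondary alcohol, in which C9 bears the former H7 and the hydroxyl oxygen O5. In both members, the right-hand side has two bonds that the left-hand side lacks: H7-C9 forms and H8-O5 forms. Two bonds are gone: H7-C7 breaks and O8-H8 breaks. C7-O8 rises to a double bond, and C9-O5 drops to a single bond. The changed group sits directly on C9 on both sides, on an atom whose bonds change. Its methoxy group stands on a ring carbon next to the one bonded to C9, two bonds from C9. In the pentafluorophenyl member, fluorine stands on all five ring carbons that are free of C9. C7 and O8 lie in a separate molecule from the changed group on each side.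

The four numbers rest on the structures optimised at B3LYP-D3(BJ)/def2-SVP, on which the harmonic frequencies are computed at the same level; the four reaction energies are computed at B3LYP-D3(BJ)/def2-SVP for the gas phase; right-hand side less left-hand side, taken between the separate, relaxed molecules of the two sides: that is either member's reaction energy; which member has the lower, that is the more negative, reaction energy is said only for differences above 1.0 kcal/mol; zero-point correction means adding, for each molecule, the energy that its harmonic vibrations keep at absolute zero.

For the reaction energy in electronic energy the calculation returns -4.2 kcal/mol for the 2-methoxyphenyl member and -8.8 kcal/mol for the pentafluorophenyl member; the pentafluorophenyl member's reaction energy is the lower of the two, by 4.6 kcal/mol.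

The 2-methoxyphenyl member has a reaction energy of -4.7 kcal/mol in the zero-point-corrected energy, the pentafluorophenyl member one of -9.2 kcal/mol; the two differ by 4.5 kcal/mol, with the pentafluorophenyl member the lower.

On paper, the pentafluorophenyl member's reaction forwards and the 2-methoxyphenyl member's backwards add up to an exchange, whose energy is the pentafluorophenyl member's reaction energy less the 2-methoxyphenyl member's.

Between electronic energy and the zero-point-corrected energy the shifts in reaction energy are -0.5 kcal/mol for the 2-methoxyphenyl member, -0.4 kcal/mol for the pentafluorophenyl member; that takes the difference from -4.6 kcal/mol to -4.5 kcal/mol: a change of 0.1 kcal/mol.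

From 224 reactions of this class 250 pairs were formed and counted: the median sizes are 0.3 kcal/mol for the shift of a reaction energy and 0.2 kcal/mol for the change of a difference; in eight pairs out of ten the change stays at 0.4 kcal/mol or less; a lower member is named in electronic energy in 160 pairs; in the zero-point-corrected energy that member stays lower in 151, gives way in none, and the call is too close in 9; the pairs counted for the class include this pair.

Looking ahead to the next pair of this class, estimate the difference in the zero-point-corrected energy by the one in electronic energy; eight times out of ten the two lie within 0.4 kcal/mol; of the 160 ranked pairs the ranking survives in 151; for a single reaction energy the median shift is 0.3 kcal/mol: above a difference's 0.2 kcal/mol, yet under twice that; the counts compare one setting with the other and give no verdict on the harmonic treatment.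

Carried over unchanged, this pair's difference would be off by 0.1 kcal/mol, within the 0.4 kcal/mol allowed; and the pentafluorophenyl member keeps the lower reaction energy from electronic energy to the zero-point-corrected energy.

How often such an estimate holds was counted on some computed cases of the class; for further cases it may hold less often.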